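`[C@@H]12[N:11]=[CH:14][O:4][C@@H:3]1[CH2:2]2>>C1([NH:11][CH:14]=[O:4])[CH:2]=[CH:3]1` is the first reaction and `O=[C:12]1[N:9]=[CH:13]O[CH2:7]1>>O=[C:12]=[N:9][CH:13]1O[CH2:7]1` is the second reaction. Which stands higher, the barrier for opening a five-membered ring fused to a cyclopropane into a cyclopropene formamide or the barrier for contracting a five-membered ring with a carbonyl group into an epoxide with an isocyanate arm, and how does the gap between them change on the way from electronic energy to free energy?

Start with the left side of the first reaction. It is a bicycle: two rings that share one edge. The five-membered ring runs through O4, C14, N11, an unlabelled carbon at the ring fusion, and C3. C14 bears one hydrogen, has a double bond to N11 and a single bond to O4. The three-membered ring is all carbon: C3, the same unlabelled carbon, and C2. C3 carries O4, the unlabelled carbon carries N11, and C2 is the methylene corner with two hydrogens of its own, one of them H2. To a synthetic chemist this is a cyclopropane with a cyclic imidate fused on.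

On the right side the five-membered ring is gone. N11 now sits on the unlabelled carbon as the nitrogen of a formamide group, with the former H2 on it; C14 is the formyl carbon and O4 its carbonyl oxygen. The three-membered ring is still there, but C2 and C3 now share a double bond. The product is a cyclopropene with the formamide on its one saturated carbon.

Read the changes bond by bond. C2-H2 breaks at the methylene corner. C3-O4 breaks inside the five-membered ring, and that ring opens. N11-H2 forms, and the hydrogen has moved from carbon to nitrogen. C2-C3 rises to a double bond, O4-C14 rises to a double bond, and C14-N11 drops to a single bond. Walk the loop H2, C2, C3, O4, C14, N11 and back to H2: every change sits on one link of it, and at the transition state the reacting atoms form a ring of six atoms. What is new at the end is a carbonyl group, a carbon-carbon double bond in the three-membered ring, and a hydrogen on nitrogen.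

Now the second reaction. Its left side is a single five-membered ring, and round that ring stand C12, N9, C13, an unlabelled oxygen and C7. C12 is a carbonyl carbon with its oxygen outside the ring, singly bonded to N9 and to C7. N9 has a double bond to C13, C13 bears one hydrogen and bonds to the ring oxygen, and that oxygen bonds to C7, a methylene carbon. On the right side C13, the unlabelled oxygen and C7 make a three-membered ring, an epoxide. N9 is attached to C13 and also to C12, and C12 has two double bonds, one to N9 and one to its oxygen: an isocyanate group on the epoxide.

C7-C12 breaks, and C7-C13 forms. C12-N9 rises to a double bond, and C13-N9 drops to a single bond. The reacting atoms C7, C12, N9 and C13 form a ring of four atoms at the transition state. Both oxygens keep the neighbours they had, and the three hydrogens stay where they were, two on C7 and one on C13.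

Lay the two side by side. Both drawings start from a five-membered ring with a carbon between ring oxygen and ring nitrogen, doubly bonded to that nitrogen. Both end with a three-membered ring carrying a nitrogen group, and in both the carbon between oxygen and nitrogen ends with a single bond to nitrogen. The differences start with the rings. The first reaction goes from two rings to one, and its three-membered ring is all carbon and present from the start. The second reaction goes from one ring to one, and its three-membered ring, with an oxygen in it, appears during the change. Counting the bonds to hydrogen off the drawings gives five in the first reactant, all on carbon, and three in the second, all on carbon.

With both drawings on the desk, in the first reaction a hydrogen is among the atoms whose bonds form or break, in the second reaction none is; both start from one molecule and end as one; the two are paired because their electronic barriers lie within 5.0 kcal/mol, their heavy atoms within three, they share no molecule and are not of one class.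

Each barrier is counted from the minimum at the reactant end of the path; all stand at ωB97M-V/def2-TZVP on geometries from B3LYP-D3(BJ)/def2-SVP in the gas phase. A frequency calculation at B3LYP-D3(BJ)/def2-SVP gives the zero-point and thermal terms; the temperature is 298.15 K.

From electronic energy to free energy, the first reaction's barrier in kcal/mol reads 88.0 (electronic energy), 83.1 (zero-point energy added), 83.3 (enthalpy), 83.0 (free energy, harmonic, 1 atm), 83.0 (free energy, low modes after Grimme, 1 M).

For the second reaction, in kcal/mol: 84.0 in electronic energy, 80.8 with zero-point energy, 81.2 as an enthalpy, 80.5 as a free energy (harmonic, 1 atm), 80.5 as a free energy (low modes after Grimme, 1 M).

Each drawing is an isomerisation: the atoms on the right are the atoms on the left, rearranged. From 1 atm to 1 M neither free-energy barrier moves: in each reaction one species becomes one saddle point. Apart from the standard state, the last step moves the first reaction's barrier by 0.0 and the second's by 0.0 kcal/mol: the low modes' treatment after Grimme.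

In electronic energy the first reaction's barrier is the higher by 4.0 kcal/mol, in free energy (low modes after Grimme, 1 M) by 2.5 kcal/mol: the gap has shrunk by 1.5 kcal/mol.

Zero-point energy gives -1.7, the step to enthalpy -0.2, the step to free energy +0.4 and the last step 0.0 kcal/mol to the first reaction's barrier less the second's: in sum -1.5 kcal/mol, from +4.0 kcal/mol in electronic energy to +2.5 kcal/mol in free energy (low modes after Grimme, 1 M); a plus raises the first reaction's barrier against the second's.

Of the four steps zero-point energy moves the gap most; in 74 of every 100 pairs of this kind (a hydrogen at the changing bonds in one reaction alone; both from one molecule to one) drawn as this one is, computed alike, in which one step leads at all, the same step leads.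

With zero-point energy the first reaction's barrier changes by -4.9 and the second reaction's by -3.2 kcal/mol: the lower step, by 1.7 kcal/mol, is the first reaction's.

C2-H2 sits on the methylene corner of the three-membered ring in the reactant of the first reaction, the corner bonded to both fusion carbons.

Above 2,500 cm-1 the first reaction has five modes in the reactant and four at the saddle point, the second three and three; in both the first count equals the number of bonds to hydrogen atoms; in the first reaction one bond to hydrogen breaks, C2-H2, and one such mode is missing at the saddle point; in the second reaction none breaks and none is missing.

Across the ring opening and the ring contraction, with the stretches of bonds to hydrogen counted apart from everything else, of the two zero-point steps the modes above 2,500 cm-1 give -4.6 in the first reaction and 0.0 kcal/mol in the second, 4.6 kcal/mol apart, the lower in the first reaction; all other modes together give -0.3 in the first and -3.2 kcal/mol in the second.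

The ring opening carries a hydrogen from carbon to nitrogen, the ring contraction shifts heavy atoms alone, and in this pair, as in 79 of 100 of its kind, the lower zero-point step is that of the reaction with a hydrogen among the atoms whose bonds form or break; here every pair of the kind is counted, whichever step leads, and only the two zero-point steps are compared.

Stretches of bonds to hydrogen make up the modes above 2,500 cm-1; the first reaction's saddle point has one such stretch fewer than the reactant, that of the bond to hydrogen that breaks, and that stretch's zero-point energy comes off the barrier; of the 4.6 kcal/mol that the modes above 2,500 cm-1 put between the two zero-point steps, all other modes together take back 2.9 kcal/mol.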